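On seeing the structures, the forecaster thought of a three-centre shift, with the oxide oxygen expected to swing from nitrogen onto the neighbouring carbon. Let us put the species on the board so we can follow that. The reactant is `[H]/N=[C:3](/C)[N@H+:4](O)[O-:8]`. C3 carries a methyl group and an imino nitrogen, and it is bonded to N4, which bears a formal positive charge, a hydrogen, a hydroxyl group and the formally negative O8. The product is `[H]/N=[C:3](/C)[O:8][NH:4]O`, drawn without formal charges. To get there, C3-O8 forms and N4-C3 breaks, and C3, N4 and O8 make up a ring of three atoms at the saddle point.

Now the forecaster's chain of thought. The forecaster reasoned that the formal charges vanish on going to the product, so the step should release energy. It reasoned that such a step should have its transition state on the reactant side. The forecaster argued that the imino nitrogen and the methyl group could feed electrons to C3 while the bond to N4 loosens, and that N4 should leave readily with its electron pair. The forecaster argued that a ring of three atoms would give poor overlap between the oxygen lone pair and the carbon, so the climb was expected to be costly all the same. For the geometry, the forecaster pictured an oxygen that would still be distant from the carbon. It thought that the carbon-nitrogen bond would be stretched somewhat, with the amidine unit expected to hold it partly intact.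

We turn to the geometry of the saddle point. The calculation gives 1.73 Å for C3-O8 and 1.55 Å for N4-C3 at the transition state. For reference, the calculation places N4-C3 at 1.54 Å at the reactant end of the path, and the new bond ends up with C3-O8 at 1.38 Å at the product end of the path. The saddle point has a single imaginary frequency of 565i cm-1, and in that motion C3-O8 makes up 78% of the stretching of the two forming and breaking bonds in the imaginary mode.

How far along are the two bonds? A word on bookkeeping: charges are IAO charges and bond orders are Wiberg bond orders in the IAO basis, at B3LYP-D3(BJ)/def2-SVP. The calculation finds that C3-O8 has covered 42% of the way to its product bond order at the transition state, while N4-C3 has covered 17% of the way to its product bond order. On the sequence, along the path N4-C3 lags behind C3-O8, and the path has a single stage. The oxygen starts with a charge of -0.56 e on O8 at the reactant end of the path, and the calculation then gives it a charge of -0.47 e on O8 at the transition state.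

Now we need the energies, and here is our convention: what follows is electronic energy at ωB97M-V/def2-TZVP on geometries from B3LYP-D3(BJ)/def2-SVP in the gas phase wherever nothing else is named, with each barrier counted from the minimum at the reactant end of the path. The calculation gives a 27.9 kcal/mol barrier in electronic energy above the minimum at the reactant end of the path at ωB97M-V/def2-TZVP//B3LYP-D3(BJ)/def2-SVP in the gas phase. For the whole step it gives a reaction energy of -18.5 kcal/mol in electronic energy between the minima at the two ends of the path at ωB97M-V/def2-TZVP//B3LYP-D3(BJ)/def2-SVP in the gas phase.

We go through the guesses one by one. On the height of the climb, the blind forecast of 31.0 kcal/mol for the barrier in electronic energy above the minimum at the reactant end of the path at ωB97M-V/def2-TZVP//B3LYP-D3(BJ)/def2-SVP in the gas phase came out 3.1 kcal/mol too high. On the new bond, the blind forecast of 1.98 Å for C3-O8 at the transition state came out 0.25 Å too long. On the bond that is given up, the forecast of 1.66 Å for N4-C3 came out 0.11 Å too long, which counts as a hit. On where the saddle point sits along the path, the blind forecast that the transition state would be early holds: this is an early transition state.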